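Let us put the molecule on the board and read what sits around the reacting atoms. In `C[NH:8][O:4][CH2:1][CH:7](C)O` the nitrogen N8 carries a methyl group, the hydrogen H8 and the oxygen O4. O4 is joined to the methylene carbon C1, and C1 is joined to C7, a carbon that bears a methyl group and a hydroxyl group. We have a chain running from N8 through O4 and C1 to C7, with H8 at one end and C7 at the other.

Now the products: `C/[N:8]=[O+:4]/[CH2-:1]` and `C[CH2:7]O`. We see that the chain is cut between the methylene carbon and the carbinol carbon: C7-C1 breaks. The hydrogen leaves nitrogen, N8-H8 breaks, and it ends up on the carbinol carbon, where C7-H8 forms. One fragment is ethanol. The other fragment keeps N8, O4 and C1, and as drawn it has a formal positive charge on O4 and a formal negative charge on C1.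

The saddle point of this step, and the minima on both sides of it, are optimised at B3LYP-D3(BJ)/def2-SVP; each of the other levels we have is a single point on those same structures. Two questions stand on the board. How high is the barrier at each level? And by how much does each of the other levels differ from the geometry's own?

Before any energy, our convention: unless something else is named, an energy here is an electronic energy at B3LYP-D3(BJ)/def2-SVP in the gas phase, and a barrier is counted from the minimum at the reactant end of the path.

For the height of the climb, the barrier in electronic energy above the minimum at the reactant end of the path in the gas phase, always with the saddle point and the minima on both sides as optimised at B3LYP-D3(BJ)/def2-SVP, comes to 82.5 kcal/mol at B3LYP-D3(BJ)/def2-SVP, 83.1 kcal/mol at B3LYP/def2-SVP, 92.1 kcal/mol at M06-2X/def2-TZVP and 91.7 kcal/mol at ωB97M-V/def2-TZVP.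

The reaction energies get their own corner of the board. At the geometry's own level we have a reaction energy in electronic energy between the minima at the two ends of the path at B3LYP-D3(BJ)/def2-SVP in the gas phase that comes to 48.1 kcal/mol. The same functional with the correction term left off yields a reaction energy in electronic energy between the minima at the two ends of the path at B3LYP/def2-SVP//B3LYP-D3(BJ)/def2-SVP in the gas phase that comes to 46.8 kcal/mol. Next we write a reaction energy in electronic energy between the minima at the two ends of the path at M06-2X/def2-TZVP//B3LYP-D3(BJ)/def2-SVP in the gas phase that comes to 58.1 kcal/mol. Beside it goes a reaction energy in electronic energy between the minima at the two ends of the path at ωB97M-V/def2-TZVP//B3LYP-D3(BJ)/def2-SVP in the gas phase that comes to 58.1 kcal/mol.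

Now the shifts of the barrier against the geometry's own level, in the same order. To start with, in electronic energy in the gas phase, the change from B3LYP-D3(BJ)/def2-SVP to B3LYP/def2-SVP//B3LYP-D3(BJ)/def2-SVP moves the barrier, counted from the minimum at the reactant end of the path, by 0.7 kcal/mol, which counts as about the same. Then, in electronic energy in the gas phase, the change from B3LYP-D3(BJ)/def2-SVP to M06-2X/def2-TZVP//B3LYP-D3(BJ)/def2-SVP raises the barrier, counted from the minimum at the reactant end of the path, by 9.6 kcal/mol. And to finish the column, in electronic energy in the gas phase, the change from B3LYP-D3(BJ)/def2-SVP to ωB97M-V/def2-TZVP//B3LYP-D3(BJ)/def2-SVP raises the barrier, counted from the minimum at the reactant end of the path, by 9.3 kcal/mol.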